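`[H]/N=[CH:1]/[CH:9]=[C:6]=N`

Question: for the shift of H1 from C1 to C6 in `[H]/N=[CH:1]/[CH:9]=[C:6]=N`, how high is the barrier, how long are the two bonds to H1 at the saddle point, and where on the path does that saddle point lie?

The forecaster could see the drawn structures, the list of changing bonds, the level and the medium; it saw no energy, no length and no bond order. The labelled reaction is `[H]/N=[CH:1]/[CH:9]=[C:6]=N>>[H]/N=[CH:6]\[CH:9]=[C:1]=N`. As drawn, H1 sits on C1, a carbon that is doubly bonded to a nitrogen. C1 is joined through C9 to C6, and C6 is the middle atom of a cumulated unit that ends in the other nitrogen. C1-H1 breaks and C6-H1 forms. The product `[H]/N=C\C=C=N` has the same connectivity as the reactant, with the roles of the two end carbons exchanged and another arrangement about the double bond between carbon and nitrogen.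

The forecaster reasoned that two such alike molecules should lie at almost one energy, and it concluded that the saddle point should be central. It pictured H1 passing through a ring of four atoms, made of C1, C9, C6 and H1. The forecaster argued that the hydrogen would have to bridge two distant carbons while the pi system is disrupted, and that the orbitals could not mix constructively on the way. It thought that the two nitrogens could take up some charge separation, and that the cumulated carbon should accept a hydrogen readily. To the forecaster this relief should leave the cost of the ring and of the orbital mismatch in place, so it expected a costly climb. The forecaster judged the two ends to be electronically alike, so it expected H1 to be shared evenly, with both bonds stretched by one and the same amount.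

Now the geometry. The optimised saddle point, where the reacting atoms form a ring of four atoms, has C6-H1 at 1.44 Å at the transition state. For this new bond, the forecast of 1.40 Å for C6-H1 came out 0.04 Å too short, which counts as a hit. The bond that is given up appears as C1-H1 at 1.44 Å. The forecast of 1.40 Å for C1-H1 came out 0.04 Å too short, which counts as a hit.

The motion across the saddle point carries a single imaginary frequency of 1368i cm-1, and the path runs in one stage.

Next the position on the path. Here charges are IAO charges and bond orders are Wiberg bond orders in the IAO basis, at B3LYP-D3(BJ)/def2-SVP. By that measure, C6-H1 has made 45% of its change in bond order at the transition state, and C1-H1 has made 55% of its change in bond order. On the place of the saddle point, the blind forecast that the transition state would be central holds: the saddle point is central.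

Finally the energy. Throughout, energies are given in electronic energy at ωB97M-V/def2-TZVP//B3LYP-D3(BJ)/def2-SVP in the gas phase, unless something else is named, and a barrier is counted from the minimum at the reactant end of the path. The two ends of the path are separated by a reaction energy in electronic energy between the minima at the two ends of the path at ωB97M-V/def2-TZVP//B3LYP-D3(BJ)/def2-SVP in the gas phase that comes to 0.9 kcal/mol. The calculation finds a barrier in electronic energy above the minimum at the reactant end of the path at ωB97M-V/def2-TZVP//B3LYP-D3(BJ)/def2-SVP in the gas phase that comes to 63.0 kcal/mol. Against this number, the blind forecast of 65.0 kcal/mol for the barrier in electronic energy above the minimum at the reactant end of the path at ωB97M-V/def2-TZVP//B3LYP-D3(BJ)/def2-SVP in the gas phase came out 2.0 kcal/mol too high, which counts as a hit.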